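I start with what is drawn: `CCC[C:7]#[N+:8][S-:3].C[C:2](c1ncco1)=[O:6]>>CCC[C:7]1=[N:8][S:3][C@:2](C)(c2ncco2)[O:6]1`. C7 bears a propyl chain and is triple-bonded to N8. N8 bears a formal positive charge, and S3, bonded to N8, bears a formal negative one. C2 bears a methyl group and a five-membered ring with one nitrogen and one oxygen, and C2 is double-bonded to O6. Partner A is `CCC[C:7]#[N+:8][S-:3]`, which bears S3, C7 and N8, and partner B is `C[C:2](=[O:6])c1ncco1`, which bears C2 and O6. As drawn, from left to right, this step is a 1,3-dipolar cycloaddition of a nitrile sulfide to a carbonyl group.

Now the bonds. C7-O6 forms. S3-C2 forms. O6-C2 drops to a single bond. C7-N8 is drawn triple on the left and double on the right. The right side holds a new five-membered ring.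

I put my questions. How close are the reacting atoms at the saddle point? How far has each bond changed there? Which partner gives electrons? What does it cost to bend each partner into shape?

Distances come next. The saddle point has 1.91 Å for C7-O6 and 2.58 Å for S3-C2 at the transition state. I set beside them C7-O6 measuring 1.37 Å at the product end of the path and S3-C2 measuring 1.90 Å.

Now I turn to bond orders. By bond order is meant the Wiberg bond order in the IAO basis, by charge the IAO charge, at B3LYP-D3(BJ)/def2-SVP. The bond order of C7-O6 at the transition state, 0.34, and that of S3-C2, 0.33, are about the same. The two old bonds stand at C7-N8 with a bond order of 2.22 at the transition state and O6-C2 with a bond order of 1.47. The two forming bonds have made 35% of their change in bond order on average. I also note a synchronicity of 0.95 at the transition state. The transition state is early, and the path has a single stage.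

On to the electrons. Partner A has given up 0.15 e of charge at the transition state, and partner B has taken up 0.15 e of charge at the transition state.

That leaves the energies. Unless something else is named, an energy here is an electronic energy at ωB97M-V/def2-TZVP on geometries from B3LYP-D3(BJ)/def2-SVP in the gas phase and a barrier is counted from the separated molecules. I take the bending costs now. The electronic distortion energy of partner A at B3LYP-D3(BJ)/def2-SVP in the gas phase, 20.3 kcal/mol, is larger than that of partner B, 9.2 kcal/mol. Against them stands an electronic interaction energy of -30.1 kcal/mol between the two distorted partners at the transition state at B3LYP-D3(BJ)/def2-SVP in the gas phase.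

How high is the climb? The calculation gives a barrier of 4.3 kcal/mol at ωB97M-V/def2-TZVP//B3LYP-D3(BJ)/def2-SVP in the gas phase, in electronic energy, above the separated molecules. Where does the step end? It ends at a reaction energy of -36.9 kcal/mol at ωB97M-V/def2-TZVP//B3LYP-D3(BJ)/def2-SVP in the gas phase, in electronic energy, between the separate, relaxed molecules of the two sides.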